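Looking at `c12c(cccc1)OC[C@H:7](O2)[c:5]1nc(C(=O)OCCS)cs1.O=C1c2ccccc2C(=O)[N:2]1[O:4]>>SCCOC(=O)c1cs[c:5](n1)[C:7]1Oc2c(OC1)cccc2.c1cc2C(=O)[N:2]([OH:4])C(=O)c2cc1`, the forecaster thought C7 should be an unusually good place to lose a hydrogen. The forecaster saw the drawings, the changing bonds, the method and what was asked, but no number. As drawn, the step is a hydrogen atom transfer to the phthalimide N-oxyl radical.

The forecaster reasoned that the ring oxygen on C7 should steady the developing radical with its lone pair. It reasoned that the thiazole ring on C7 should spread the spin into its pi system. The forecaster concluded that the carbon-hydrogen bond should be considerably weaker than an ordinary tertiary one, and that it would probably be weaker than the oxygen-hydrogen bond formed in the hydroxy imide.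

The forecaster argued that several things should hold the barrier back. The forecaster thought that the ring oxygen would give less help than an alkyl ether oxygen, because the benzene ring would share its lone pair. The forecaster judged that the thiazole with its ester group would be electron-poor, and it reasoned that this should weaken the polar match with the electrophilic oxyl radical. The transition state should want positive charge on that carbon. The ring would also have to twist for the breaking bond to line up with the pi system and the oxygen lone pair. The forecaster concluded with one figure for the barrier.

For the transition state the forecaster expected a slightly early structure, close to symmetric. It reasoned that the breaking C7-H7 and the forming H7-O4 should be stretched to nearly equal lengths. It assumed that the smaller radius of oxygen would keep the two distances close, and it expected C7-H7 to be the longer of the two.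

On the energy side, gas-phase electronic energy is meant, measured from the complex of both partners. The geometries and energies were computed with OrbMol v2, a neural network potential. The potential was built to copy ωB97M-V/def2-TZVPD. The electronic energies were corrected by a small network trained on like steps at the potential's target DFT level.

The balance of the step is an energy of reaction of 0.3 kcal/mol from one end of the path to the other, where the products stay together as one complex. The oxyl radical has to get over a barrier of 22.7 kcal/mol. The blind forecast of 11.0 kcal/mol for the barrier came out 11.7 kcal/mol too low. The start is one located arrangement of the partners, in one conformer, which need not be the lowest.

Now the geometry around the transferred hydrogen. The carbon framework shows C5-C7 of length 1.51 Å at the reactant end, C5-C7 measuring 1.47 Å at the saddle and C5-C7 measuring 1.39 Å in the path's last minimum. The oxyl group shows N2-O4 at 1.25 Å at the path's reactant end, N2-O4 measuring 1.32 Å at the transition state and N2-O4 measuring 1.37 Å at the path's product end.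

On the carbon side of the hydrogen, the calculation returns a C7-H7 separation of 1.09 Å at the start of the path and C7-H7 measuring 1.31 Å at the saddle. The forecast of 1.27 Å for C7-H7 turned out 0.04 Å too short.

On the oxygen side, the optimised structures have an H7-O4 separation of 0.97 Å at the path's end and H7-O4 measuring 1.24 Å at the saddle point. The guess of 1.26 Å for H7-O4 proved 0.02 Å too long. Electronic energies contain no zero-point energy, and a hydrogen moves in this step.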